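`O=[C:3]=[CH:1]F.COC(=O)OC[CH:7]=[O:5]>>COC(=O)OC[C@@H:7]1[C@H:1](F)[C:3](=O)[O:5]1`

`CC[CH:1]=[C:3]=O.COC(=O)OC[CH:7]=[O:5]>>CC[C@@H:1]1[C:3](=O)[O:5][C@@H:7]1COC(=O)OC`

The pair shown is made of two reactions of a single class: each time, from left to right as drawn, a [2+2] cycloaddition of a ketene with a carbonyl compound to a beta-lactone.

Both reactions use one and the same aldehyde on the left-hand side: C7 is its carbonyl carbon, O5 its carbonyl oxygen, and a methyl carbonate hangs on the methylene next to C7. The other molecule on the left is a ketene each time, and this is where the two reactions part. In the ketene of the fluoro member, as in that of the ethyl member, C3 is the central carbon, which carries the ketene oxygen, and C1 is the end carbon, double-bonded to C3.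

The right-hand side of each reaction holds a single molecule, a beta-lactone with a four-membered ring. The atoms of that ring are C1, C3, O5 and C7. Two bonds appear that the left-hand side does not have: C1-C7 forms, and C3-O5 forms. C1-C3 drops to a single bond, and C7-O5 drops to a single bond.

The one group that is changed stands on C1: a fluorine atom in the fluoro member, an ethyl group in the ethyl member. On the left it sits directly on the ketene end carbon, an atom whose bonds change. On the right it sits on that same atom, now a ring carbon bonded to C3 and C7.

Both reaction energies are defined alike: the difference between the separate, relaxed molecules of the two sides, with the left-hand side subtracted; reactants and products keep the structures optimised at B3LYP-D3(BJ)/def2-SVP, at whichever level their energy is computed; neither the kind of energy nor the medium changes: each number is an electronic reaction energy in the gas phase; lower means more negative or less positive, and a lower member is named only where the two differ by more than 1.0 kcal/mol.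

For the reaction energy at B3LYP/def2-SVP the calculation returns -41.1 kcal/mol for the fluoro member and -29.3 kcal/mol for the ethyl member: a difference of 11.8 kcal/mol, and the fluoro member lies lower.

At B3LYP-D3(BJ)/def2-SVP the fluoro member shows a reaction energy of -44.8 kcal/mol, the ethyl member one of -35.5 kcal/mol, so that the fluoro member lies 9.3 kcal/mol lower.

Run the ethyl member's reaction forwards and the fluoro member's backwards, on paper: the energy of that exchange is the ethyl member's reaction energy less the fluoro member's.

As the level changes, the fluoro member's reaction energy shifts by -3.7 kcal/mol, the ethyl member's by -6.2 kcal/mol; the difference reads +11.8 kcal/mol at B3LYP/def2-SVP and +9.3 kcal/mol at B3LYP-D3(BJ)/def2-SVP and so changes by 2.5 kcal/mol.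

The count for this class covers 461 pairs built from 357 reactions: by size, reaction energies shift by 5.4 kcal/mol in the median and differences change by 0.9 kcal/mol; eight in ten differences change by no more than 1.5 kcal/mol; for the 396 pairs that can be ranked at B3LYP/def2-SVP, the ranking at B3LYP-D3(BJ)/def2-SVP is the same in 379, reversed in none and too close to call in 17; this pair is one of the pairs counted for the class.

On a further pair from this class, take the difference as it stands at B3LYP/def2-SVP and use that value at B3LYP-D3(BJ)/def2-SVP: eight pairs out of ten stay within 1.5 kcal/mol; the lower member stays the lower in 379 of 396 pairs that can be ranked; single reaction energies are shifted at least twice as much, 5.4 kcal/mol against 0.9 kcal/mol in the median; what is measured is the change of level, not the error of either level.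

The rule, applied to this pair, misses by 2.5 kcal/mol, outside the 1.5 kcal/mol allowed; the ranking is the same both times: the fluoro member lies lower at B3LYP/def2-SVP and at B3LYP-D3(BJ)/def2-SVP.

How often such an estimate holds was counted on some computed cases of the class; for further cases it may hold less often.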